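`COC[C:9]1=[C:6](OC)[C@@H:2]2CC[C@H:8]1[C:3]2=[O:7]`

In the bicyclic ketone, C9 carries the methoxymethyl group and C6 the methoxy group, and these two carbons share a double bond. C6 is joined to the bridgehead C2 and C9 to the bridgehead C8. The carbonyl carbon C3, with its oxygen O7, spans C2 and C8 as a one-carbon bridge, and a two-carbon chain links the same bridgeheads on the other side. The reaction as drawn is `COC[C:9]1=[C:6](OC)[C@@H:2]2CC[C@H:8]1[C:3]2=[O:7]>>COC[C:9]1=[CH:8]CC[CH:2]=[C:6]1OC.[C-:3]#[O+:7]`. As drawn, from left to right, this step is a cheletropic loss of carbon monoxide from a cyclic ketone to a diene. C2-C3 and C8-C3 break, C2-C6 and C9-C8 each rise to a double bond, C3-O7 rises to a triple bond, and C6-C9 drops to a single bond, while C3 leaves with O7 as carbon monoxide. A six-membered ring with two double bonds remains.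

The forecaster reasoned that the one-carbon bridge would hold the ketone in a tense geometry, so that breaking the two bonds to C3 should release stored energy. It reasoned that the alkene between C6 and C9 would accept the electrons of those bonds in a single synchronous, symmetry-allowed motion. The forecaster concluded that the step should need warming and no harsh heating. The forecaster expected the reaction to run clearly downhill, driven by release of the stored energy, by gain of conjugation and by the departure of a very stable small molecule.

What follows is electronic energy at ωB97M-V/def2-TZVP on geometries from B3LYP-D3(BJ)/def2-SVP in the gas phase wherever nothing else is named, with each barrier counted from the reactant at its lowest located minimum. The calculation puts the saddle point at a barrier of 36.9 kcal/mol in electronic energy above the reactant at its lowest located minimum at ωB97M-V/def2-TZVP//B3LYP-D3(BJ)/def2-SVP in the gas phase. As for the height of the climb, the blind forecast of 27.0 kcal/mol for the barrier in electronic energy above the reactant at its lowest located minimum at ωB97M-V/def2-TZVP//B3LYP-D3(BJ)/def2-SVP in the gas phase came out 9.9 kcal/mol too low.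

The same saddle point carries other numbers in other kinds of energy. The first correction gives a barrier of 34.0 kcal/mol in electronic energy with zero-point energy above the reactant at its lowest located minimum at ωB97M-V/def2-TZVP//B3LYP-D3(BJ)/def2-SVP in the gas phase. Enthalpy comes next, with a barrier of 34.6 kcal/mol in enthalpy above the reactant at its lowest located minimum at ωB97M-V/def2-TZVP//B3LYP-D3(BJ)/def2-SVP in the gas phase. The harmonic treatment then yields a barrier of 32.8 kcal/mol in free energy (harmonic, 1 atm) above the reactant at its lowest located minimum at ωB97M-V/def2-TZVP//B3LYP-D3(BJ)/def2-SVP in the gas phase. Handling the low modes after Grimme yields a barrier of 33.2 kcal/mol in free energy (low modes after Grimme, 1 atm) above the reactant at its lowest located minimum at ωB97M-V/def2-TZVP//B3LYP-D3(BJ)/def2-SVP in the gas phase. The standard state of a free energy for a dissolved species is the reference concentration to which its value refers. On a molar standard state, the harmonic treatment gives a barrier of 32.8 kcal/mol in free energy (harmonic, 1 M) above the reactant at its lowest located minimum at ωB97M-V/def2-TZVP//B3LYP-D3(BJ)/def2-SVP in the gas phase. The low modes after Grimme give a barrier of 33.2 kcal/mol in free energy (low modes after Grimme, 1 M) above the reactant at its lowest located minimum at ωB97M-V/def2-TZVP//B3LYP-D3(BJ)/def2-SVP in the gas phase.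

The geometries can stay fixed while the level varies. On the geometries optimised at B3LYP-D3(BJ)/def2-SVP, the saddle point's and those of the minima on both sides, the barrier in electronic energy above the reactant at its lowest located minimum in the gas phase comes to 34.1 kcal/mol at B3LYP-D3(BJ)/def2-SVP, 32.4 kcal/mol at B3LYP/6-31G(d), 32.9 kcal/mol at B3LYP-D3(BJ)/6-31G(d), 37.5 kcal/mol at PBE0-D3(BJ)/def2-TZVP and 36.9 kcal/mol at ωB97M-V/def2-TZVP. Going from B3LYP-D3(BJ)/def2-SVP to B3LYP/6-31G(d)//B3LYP-D3(BJ)/def2-SVP, in electronic energy in the gas phase, lowers the barrier, counted from the reactant at its lowest located minimum, by 1.8 kcal/mol. Likewise, going from B3LYP-D3(BJ)/def2-SVP to B3LYP-D3(BJ)/6-31G(d)//B3LYP-D3(BJ)/def2-SVP, in electronic energy in the gas phase, lowers the barrier, counted from the reactant at its lowest located minimum, by 1.3 kcal/mol. In the other direction, going from B3LYP-D3(BJ)/def2-SVP to PBE0-D3(BJ)/def2-TZVP//B3LYP-D3(BJ)/def2-SVP, in electronic energy in the gas phase, raises the barrier, counted from the reactant at its lowest located minimum, by 3.4 kcal/mol.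

Continuum models of a solvent come last. Going from the gas phase to a conductor-like polarizable continuum model of toluene at B3LYP-D3(BJ)/def2-SVP, in electronic energy, moves the barrier, counted from the reactant at its lowest located minimum, by 0.8 kcal/mol, which counts as about the same. Next, going from the gas phase to the SMD (solvation model based on density) continuum model of toluene at B3LYP-D3(BJ)/def2-SVP, in electronic energy, raises the barrier, counted from the reactant at its lowest located minimum, by 1.6 kcal/mol. For the second solvent, going from the gas phase to a conductor-like polarizable continuum model of acetonitrile at B3LYP-D3(BJ)/def2-SVP, in electronic energy, raises the barrier, counted from the reactant at its lowest located minimum, by 1.3 kcal/mol. Also, going from the gas phase to the SMD (solvation model based on density) continuum model of acetonitrile at B3LYP-D3(BJ)/def2-SVP, in electronic energy, raises the barrier, counted from the reactant at its lowest located minimum, by 2.1 kcal/mol.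

The path closes with a reaction energy in electronic energy between the minima at the two ends of the path at ωB97M-V/def2-TZVP//B3LYP-D3(BJ)/def2-SVP in the gas phase that comes to 3.6 kcal/mol. The geometry's own level gives a reaction energy in electronic energy between the minima at the two ends of the path at B3LYP-D3(BJ)/def2-SVP in the gas phase that comes to 5.3 kcal/mol. The relaxed molecules show a reaction energy in electronic energy between the separate, relaxed molecules of the two sides at ωB97M-V/def2-TZVP//B3LYP-D3(BJ)/def2-SVP in the gas phase that comes to 5.1 kcal/mol. The blind forecast of -22.0 kcal/mol for the reaction energy in electronic energy between the separate, relaxed molecules of the two sides at ωB97M-V/def2-TZVP//B3LYP-D3(BJ)/def2-SVP in the gas phase came out 27.1 kcal/mol too low.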